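Start with what you can read off the drawing: `CC[O:6][C@@:5]1(CCOC)[N:8]=[N:2]1>>CC[O:6][C:5]CCOC.[N:8]#[N:2]`. As drawn, from left to right, this step is a loss of dinitrogen from a diazirine to a carbene. What sits on the reacting carbon? C5 carries an ethoxy group, attached through O6, and a methoxyethyl chain: two methylene groups in a row, then an oxygen with a methyl group on it. C5 has no hydrogen. And its other two bonds? They go to N8 and N2, and these two nitrogens are joined to each other by a double bond, which closes a three-membered ring of one carbon and two nitrogens. Neither nitrogen bears a substituent. Which bonds break? C5-N8 and C5-N2, the two ring bonds at the carbon. What becomes of the nitrogens? They leave as a pair, as dinitrogen, and on the right of the arrow N8-N2 is drawn as a triple bond. And the carbon? On the right, C5 is drawn with just two neighbours, O6 and the adjacent methylene carbon of the chain, and it carries no formal charge. The level is B3LYP-D3(BJ)/def2-SVP throughout, and the kind of energy is electronic; a solvent model enters by single points alone, on the geometries optimised in the gas phase; every barrier is taken from the reactant at its lowest located minimum. From a conductor-like polarizable continuum model of acetonitrile to the SMD (solvation model based on density) continuum model of acetonitrile this step's barrier goes from 28.1 kcal/mol to 28.6 kcal/mol, a shift of +0.5 kcal/mol with the change of model. Among the steps counted for the class, 105 in all, a median shift of +0.6 kcal/mol is found, and a span of +0.1 kcal/mol to +1.0 kcal/mol for eight of ten; this step belongs to those counted and lies within that span. Turning to a further step of this class, the estimate of the barrier in the SMD model of acetonitrile is the value in the conductor-like model of acetonitrile plus 0.6 kcal/mol; that estimate has a margin of 0.5 kcal/mol, the span's greatest distance from the median; that margin is on the change of model alone; more than half of the median shift is margin here (0.5 kcal/mol of 0.6 kcal/mol): the direction carries to a further step, the size much less so. Carried out on this step, the rule gives 28.1 kcal/mol plus 0.6 kcal/mol, that is 28.7 kcal/mol; the barrier computed in the SMD model of acetonitrile is 28.6 kcal/mol, and that leaves 0.1 kcal/mol, inside the margin; had nothing been added, 0.5 kcal/mol would lie between the two.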